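`CC(C)(C)[C@@H:8]1[CH:3]=[CH:1][CH2:9][N:4]=[N:2]1`

Bonds to track: C8-N2 and C9-N4, in `CC(C)(C)[C@@H:8]1[CH:3]=[CH:1][CH2:9][N:4]=[N:2]1>>CC(C)(C)/[CH:8]=[CH:3]\[CH:1]=[CH2:9].[N:4]#[N:2]`. As drawn, from left to right, this step is a retro-Diels-Alder loss of dinitrogen from a 3,6-dihydropyridazine to a diene. Both of those bonds break, and no pair of atoms that starts unbonded ends up bonded. The reactant, `CC(C)(C)[C@@H:8]1[CH:3]=[CH:1][CH2:9][N:4]=[N:2]1`, is a six-membered ring with one nitrogen-nitrogen double bond, one carbon-carbon double bond and a tert-butyl group as its single substituent. Going by labels: N2 is bonded to C8, N4 to C9, C8 to C3 and C9 to C1, with the ring's carbon-carbon double bond at C3-C1. The product side has two separate molecules. One is dinitrogen, `[N:4]#[N:2]`, made of N4 and N2 alone, and N4-N2 rises to a triple bond. The other is an open-chain diene, `[CH2:9]=[CH:1]/[CH:3]=[CH:8]\C(C)(C)C`, on a four-carbon chain running C8, C3, C1, C9. C8-C3 rises to a double bond, C1-C9 rises to a double bond, and C3-C1 drops to a single bond. C8 carries the tert-butyl group and one hydrogen; it is a stereocentre as drawn in the reactant and an alkene carbon in the diene. C9 carries two hydrogens and becomes the methylene end of the diene. As drawn, the tert-butyl group and C1 stand cis across C8-C3. Both levels are run on one set of geometries, from B3LYP-D3(BJ)/def2-SVP; by reaction energy is meant the difference between the separate, relaxed molecules of the two sides; the energies are electronic, in the gas phase. From B3LYP-D3(BJ)/def2-SVP to B3LYP-D3(BJ)/def2-TZVP this step's reaction energy goes from -28.9 kcal/mol to -35.9 kcal/mol: the reaction energy shifts by -7.0 kcal/mol. In this class, with 345 steps counted, the median shift is -6.1 kcal/mol, with eight of ten between -6.6 kcal/mol and -5.5 kcal/mol; this step is among those counted and lies under that span. On a further step of the class, the reaction energy at B3LYP-D3(BJ)/def2-TZVP is estimated as the one at B3LYP-D3(BJ)/def2-SVP less 6.1 kcal/mol, with a margin of 0.6 kcal/mol (how far the span above reaches from its median); it is the shift's spread that the margin measures: how near either level comes to the true value is another matter. For this step the rule yields -28.9 kcal/mol less 6.1 kcal/mol, that is -35.0 kcal/mol; the value computed at B3LYP-D3(BJ)/def2-TZVP is -35.9 kcal/mol, 0.9 kcal/mol away, outside the margin.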